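Here is the step as drawn: `[C@H]1(O)C2(CCCCC2)Oc2ccc3c(oc(=O)[c:8]c3OC[CH:3]=[CH2:7])c2[C@H]1O>>c12c(ccc3OC4([C@H](O)[C@@H](c23)O)CCCCC4)c2[c:8]([CH2:7][CH:3]CO2)c(=O)o1`. C8 is the ring carbon with the open valence and carries no hydrogen. One neighbour is the carbonyl carbon of the lactone ring; the other is the ring carbon bearing the allyl ether oxygen. That oxygen holds a methylene group, which is joined to C3. C3 carries one hydrogen and is double-bonded to C7, the terminal methylene carbon of the allyl group. The two hydroxyl groups and the spiro cyclohexane ring are attached elsewhere on the skeleton, on none of these reacting atoms.

What happens here is a closure of a six-membered ring by an aryl radical at an allyl group.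

Comparing the two sides of the drawing, C7-C8 forms and C7-C3 falls to a single bond. In the product, the unpaired electron sits on C3, inside the new ring. Nothing else in the drawing changes its connections.

How close have C7 and C8 come at the transition state, and how much has the alkene bond changed there? The computed structure shows a C7-C8 distance of 2.38 Å at the transition state, alongside C7-C3 at 1.34 Å in the transition structure. For comparison, the alkene bond appears as C7-C3 at 1.32 Å at the start of the path. On the other side of the reaction, the computation yields C7-C3 at 1.48 Å at the product end of the path, beside C7-C8 of length 1.50 Å at the path's end.

Now for the energy. How high is the climb, and where does the step come out?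

The coordinates and energies were taken from OrbMol v2, a neural network potential.

Here, the zero is the minimum at the start of the path, with gas-phase electronic energy.

This ring closure has a barrier that comes to 3.9 kcal/mol. For the step as a whole, the computation gives a reaction energy that comes to -43.8 kcal/mol from start to end of the path. The barrier is that of one initial conformer. The potential imitates ωB97M-V/def2-TZVPD.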